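What could the forecaster see? It had the two structures, the bonds that change, the level and the medium in front of it, and no number of the calculation. Partner A is `COC(=O)[N+:1](=[O:4])[O-:3]`, which bears N1, O3 and O4, and partner B is `[CH2:6]=[CH:7]OC`, which bears C6 and C7. Two bonds form, O4-C6 and O3-C7, and both are carbon-oxygen bonds. The product is a five-membered ring of N1, O4, C6, C7 and O3, with the ester group on N1 and the methoxy group on C7, while C6 is the ring methylene.

What should the new bonds look like? The forecaster pictured the nitro group as a three-atom unit adding across the carbon-carbon double bond. It judged the nitro group strongly electron-poor, drained further by the ester group. It judged the alkene electron-rich through its methoxy group. It reasoned that C6 would be the nucleophilic end, and that C7 would stabilize positive charge through the adjacent oxygen. The forecaster concluded that the two forming bonds would be quite unequal at the transition state. O4-C6 should be the shorter of them, and O3-C7 should stand clearly longer, because C7 could carry cationic character for a while. The forecaster judged that moderate distances and a nitro group only partly bent would make the transition state central.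

How costly should the step be? The forecaster thought the nitro group a reluctant partner, with strong nitrogen-oxygen bonds to give up. The ester group should help by lowering the accepting orbital, and the enol ether should be a good donor. Even so, the forecaster expected a costly step, with double bonds lost and weak ring bonds made.

Where do the two new bonds stand at the saddle point? The calculation locates one with a single imaginary frequency of 457i cm-1, and the path has a single stage. The optimised structure has O4-C6 at 1.93 Å at the transition state, and the forecast of 2.02 Å for O4-C6 is 0.09 Å longer than the calculated value and counts as a hit. The other new bond stands with O3-C7 at 2.06 Å; the forecast of 2.40 Å for O3-C7 is 0.34 Å longer than the calculated value. The finished ring has O4-C6 at 1.43 Å at the product end of the path and O3-C7 at 1.44 Å.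

How far have the bonds come at that point? For this question, by bond order is meant the Wiberg bond order in the IAO basis, by charge the IAO charge, at B3LYP-D3(BJ)/def2-SVP. The new bonds stand with O4-C6 with a bond order of 0.48 at the transition state and O3-C7 with a bond order of 0.36. The bonds already in place show O4-N1 with a bond order of 1.24, C6-C7 with a bond order of 1.36 and N1-O3 with a bond order of 1.23. O4-C6 has covered 50% of the way to its product bond order, and O3-C7 has covered 40% of the way to its product bond order. On average the two forming bonds stand at 45% of their change in bond order, with a synchronicity of 0.88 at the transition state. O4-C6 makes up 59% of the stretching of the two forming bonds in the imaginary mode, while O3-C7 makes up 41% of the stretching of the two forming bonds in the imaginary mode. The blind forecast that the transition state would be central holds: the saddle point is central.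

Which frontier orbitals stand closest across the two partners? Partner B offers the HOMO of partner B at -6.1 eV at B3LYP-D3(BJ)/def2-SVP, and partner A offers the LUMO of partner A at -2.8 eV at B3LYP-D3(BJ)/def2-SVP. The gap from the HOMO of partner B to the LUMO of partner A at B3LYP-D3(BJ)/def2-SVP, 3.3 eV, is smaller than the gap from the HOMO of partner A to the LUMO of partner B at B3LYP-D3(BJ)/def2-SVP, 8.9 eV.

What does the step cost? From here on, energies are given in electronic energy at ωB97M-V/def2-TZVP//B3LYP-D3(BJ)/def2-SVP in the gas phase, unless something else is named, and a barrier is counted from the separated molecules. This step's numbers are for its exo transition state, which lies above the endo one. The step as a whole comes with a reaction energy of -25.4 kcal/mol in electronic energy between the separate, relaxed molecules of the two sides at ωB97M-V/def2-TZVP//B3LYP-D3(BJ)/def2-SVP in the gas phase. For the climb, the partners must first be bent into their saddle-point shapes, and the electronic distortion energy of partner B at B3LYP-D3(BJ)/def2-SVP in the gas phase, 11.7 kcal/mol, is smaller than that of partner A, 19.4 kcal/mol. The 19.4 kcal/mol of electronic energy to distort partner A, the 11.7 kcal/mol of electronic energy to distort partner B and the electronic interaction energy of -13.9 kcal/mol between them add up to the barrier of 17.2 kcal/mol in electronic energy above the separated molecules at B3LYP-D3(BJ)/def2-SVP in the gas phase. In the calculation, the climb comes out as a 23.4 kcal/mol barrier in electronic energy above the separated molecules at ωB97M-V/def2-TZVP//B3LYP-D3(BJ)/def2-SVP in the gas phase. The blind forecast of 24.0 kcal/mol for the barrier in electronic energy above the separated molecules at ωB97M-V/def2-TZVP//B3LYP-D3(BJ)/def2-SVP in the gas phase lies 0.6 kcal/mol over the calculated value and counts as a hit.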